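Student: What changes, bond by bond, in this step: `C[C@H]1[C@@H](C=O)[C@@H:6]2[N:3]=[N:8][C@@:4]1(C)[N:9]=[N:1]2>>C[C@H]1[C@@H](C=O)[CH:6]=[N:3][N:8]=[C:4]1C.[N:1]#[N:9]`?

Tutor: Start with what sits at the reacting atoms as drawn. C4 carries a methyl group and C6 carries one hydrogen. The ring carbon next to C4 bears a second methyl group, and the ring carbon next to C6 bears a formyl group.

The step drawn here, read from left to right, is a retro-Diels-Alder loss of dinitrogen from the bridged adduct of an azine and an alkene or allene.

On the left stands one bicyclic molecule with C4 and C6 as its bridgeheads, linked by three bridges of two atoms each. One bridge is the two substituted carbons, one is N3-N8, and one is N9-N1, and both nitrogen bridges are drawn with a double bond. On the right stand two molecules. One is dinitrogen, built from N1 and N9. The other is a six-membered ring of four carbons and two adjacent nitrogens.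

Two bonds break: C4-N9 and N1-C6. Each runs from a bridgehead carbon to a nitrogen of the same bridge, and those two bonds are all that tie N9 and N1 to the rest. No pair of atoms that was apart on the left is bonded on the right. C4-N8 rises to a double bond, and so does C6-N3. N3-N8 drops to a single bond. N9-N1 rises to a triple bond.

For both reaction energies the reactant side's energy is taken off the product side's: a difference between the separate, relaxed molecules of the two sides; energies, geometries and harmonic frequencies alike come from B3LYP-D3(BJ)/def2-SVP, gas phase; throughout this class one molecule becomes two. The correction of this step is -4.1 kcal/mol: its reaction energy is -34.9 kcal/mol in electronic energy and -39.0 kcal/mol with zero-point energy. Splitting one molecule into two turns some vibrations into free motion; each vibration holds zero-point energy even at absolute zero, and the product side carries less of that energy. Over 8,144 computed steps of every class in which one molecule becomes two (up to 24 non-hydrogen atoms), the correction has a median of -3.8 kcal/mol, and four in five lie between -5.0 kcal/mol and -2.4 kcal/mol; where no class is known, take 3.8 kcal/mol off the electronic reaction energy and keep a margin of 1.4 kcal/mol. In this class by itself 538 steps are counted: a median correction of -4.1 kcal/mol, with four in five from -4.4 kcal/mol to -3.8 kcal/mol; the step told here stands inside that range. The finer rule puts the reaction energy with zero-point energy of a further step of the class at its electronic reaction energy less 4.1 kcal/mol, margin 0.3 kcal/mol, that range's farthest reach from its median; such a margin covers the correction alone and says nothing of how accurate either reaction energy is. On this step, by the count of molecules alone, -34.9 kcal/mol less 3.8 kcal/mol gives -38.7 kcal/mol, 0.3 kcal/mol from the computed -39.0 kcal/mol: inside the count's margin of 1.4 kcal/mol. The class's rule on this step: -34.9 kcal/mol less 4.1 kcal/mol gives -39.0 kcal/mol, which is the computed value to the tenth; on this step the class's rule is the closer of the two.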